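In `Brc1ccc([C:10]([CH:5]=[C:4]=[O:8])=[O:2])cc1.C1C[C:1](=[O:9])C1>>Brc1ccc([C:10]2=[CH:5][C:4](=[O:8])[O:9][C:1]3(CCC3)[O:2]2)cc1`, which bonds have to be made and broken, with O2-C1 and C4-O9 as the new ones, and what is each molecule on the two sides?

The step drawn here, read from left to right, is a [4+2] cycloaddition of an alpha-oxoketene with a carbonyl compound to a 1,3-dioxin-4-one.

On the left stand two molecules. The first, `[O:8]=[C:4]=[CH:5][C:10](=[O:2])c1ccc(Br)cc1`, is the alpha-oxoketene: in it the ketene carbon is C4, the ketone carbon is C10 and the ketone oxygen is O2. The second, `[O:9]=[C:1]1CCC1`, is cyclobutanone, a ketone whose carbonyl carbon belongs to a four-membered ring. Its carbonyl carbon is C1 and its oxygen is O9. On the right stands one molecule, `O=C1C=C(c2ccc(Br)cc2)OC2(CCC2)O1`, with a new six-membered ring in which one carbon carries two ring oxygen atoms.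

The new bond O2-C1 joins the ketone oxygen of the alpha-oxoketene to the carbonyl carbon of cyclobutanone. The new bond C4-O9 joins the oxygen of cyclobutanone to the ketene carbon. Nothing is broken outright: no two atoms bonded on the left are parted on the right, and the other changes lie in bond order. O2-C10 drops to a single bond, C5-C4 drops to a single bond and C1-O9 drops to a single bond, while C10-C5 rises to a double bond. C10 bears a para-bromophenyl group and C5 a single hydrogen. C1 is the spiro centre of the product, shared by its two rings.

Geometries, harmonic frequencies and energies are all computed at B3LYP-D3(BJ)/def2-SVP in the gas phase; a reaction energy here is the product side's energy less the reactant side's, taken between the separate, relaxed molecules of the two sides; the class is one in which two molecules become one; free energies are for ideal gases at 298.15 K, each species at 1 atm. This step's reaction energy is -30.7 kcal/mol in electronic energy and -10.8 kcal/mol in free energy: a correction of +19.9 kcal/mol. +16.2 kcal/mol is the entropy term by itself: two freely moving molecules have become one, which trades translation and rotation for vibration; the remaining +3.7 kcal/mol of the correction comes from zero-point energy and thermal enthalpy. Over all 22,021 computed steps in which two molecules become one, whatever their class, none larger than 28 non-hydrogen atoms, the corrections have their median at +18.1 kcal/mol; +16.1 kcal/mol to +19.7 kcal/mol holds four in five; so a step of no known class is estimated by its electronic reaction energy plus 18.1 kcal/mol, with 2.0 kcal/mol as the margin. That margin comes from the classes counted, most of them cycloadditions, and does not hold for every class: many steps that join two molecules add only about 15 kcal/mol. Counting this class alone, 473 steps give a median correction of +19.7 kcal/mol, four in five between +18.8 kcal/mol and +20.5 kcal/mol; this step lies inside that range. On a further step of the class the estimate of the reaction energy in free energy is its electronic reaction energy plus 19.7 kcal/mol, give or take 0.9 kcal/mol, as far as that range reaches from the median; the two margins come from how far the corrections scatter; the error of the level itself is in neither. On this step the coarser rule gives -12.6 kcal/mol against -10.8 kcal/mol computed: 1.8 kcal/mol apart, inside the coarser rule's margin of 2.0 kcal/mol. Worked with the class's median, -30.7 kcal/mol plus 19.7 kcal/mol comes to -11.0 kcal/mol, 0.2 kcal/mol from the computed -10.8 kcal/mol, inside the class's margin of 0.9 kcal/mol; on this step the class's rule is the closer of the two.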